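In `O=[S:6]1(=O)[CH2:9][CH:7]=[CH:2][CH:10]=[C:5](C2OCCO2)[CH2:1]1>>O=[S:6]=O.C1COC([C:5](/[CH:10]=[CH:2]\[CH:7]=[CH2:9])=[CH2:1])O1`, the bonds C9-S6 and C1-S6 have to break and new double bonds have to be made, but between which atoms?

As drawn, from left to right, this step is a cheletropic loss of sulfur dioxide from a 2,7-dihydrothiepine 1,1-dioxide to a hexa-1,3,5-triene whose middle double bond is cis along the chain.

Start with the left side, a single molecule with a seven-membered ring of six carbons and one sulfur. S6 bears two oxygens, and its ring neighbours are the methylene carbons C9 and C1. From C9 the ring runs through C7, C2, C10 and C5 to C1, with double bonds at C7-C2 and C10-C5. C7, C2 and C10 bear one hydrogen each. C5 bears no hydrogen; its substituent is a dioxolane ring, attached through the carbon that lies between that ring's two oxygens. The right side has two molecules: sulfur dioxide, made of S6 and its two oxygens, and an open chain of six carbons. C9-C7 rises to a double bond, C2-C10 rises to a double bond and C5-C1 rises to a double bond. C7-C2 drops to a single bond, and C10-C5 drops to a single bond. C9 and C1 are the two methylene ends of the chain.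

One set of geometries, optimised at B3LYP-D3(BJ)/def2-SVP, serves both levels; a reaction energy is the difference between the separate, relaxed molecules of the two sides; electronic energies in the gas phase are used throughout. The reaction energy of this step is 8.1 kcal/mol at B3LYP/def2-SVP, 17.9 kcal/mol at B3LYP-D3(BJ)/def2-SVP, a shift of +9.8 kcal/mol. Among the 137 steps counted for this class, shifts run from +8.4 kcal/mol to +9.9 kcal/mol in eight cases of ten, with a median of +8.9 kcal/mol; among those counted, this step lies inside that span. As to a further step of the class, the class's rule gives that step's reaction energy at B3LYP-D3(BJ)/def2-SVP as the one at B3LYP/def2-SVP plus 8.9 kcal/mol, usually to within 1.0 kcal/mol, as far as that span reaches from the median; such a margin covers the move from one level to the other and says nothing of the error left at the second. This step by the rule: 8.1 kcal/mol plus 8.9 kcal/mol comes to 17.0 kcal/mol, against 17.9 kcal/mol at B3LYP-D3(BJ)/def2-SVP, a gap of 0.9 kcal/mol, inside the margin.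

How often such an estimate holds was counted on some computed cases of the class; for further cases it may hold less often.

B3LYP-D3(BJ)/def2-SVP puts this step's reaction energy too low: on the same geometries ωB97M-V/def2-TZVP gives +25.0 kcal/mol.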